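A: Take `C/[C:8](=[CH:4]/[C:5](C(F)(F)F)=[O:3])[O:2][C:7](=O)C1CC1>>C[C:8](/[CH:4]=[C:5](/C(F)(F)F)[O:3][C:7](=O)C1CC1)=[O:2]`: O3-C7 has to form and O2-C7 has to break.

B: So the acyl group on O2 ends up on O3. What links those two oxygens in the reactant?

A: A chain of three carbons. O2 is bonded to C8, which also carries the methyl group and is double-bonded to C4. C4 bears one hydrogen and is joined to C5, and C5 carries the trifluoromethyl group and the ketone oxygen O3.

B: Then O2 and O3 are the two ends of one chain: O2, C8, C4, C5, O3. What happens to the bonds along it?

A: Single and double bonds trade places. C8-O2 rises to a double bond, C4-C8 drops to a single bond, C5-C4 rises to a double bond and O3-C5 drops to a single bond.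

B: And what does the product look like at each end?

A: O2 is now the ketone oxygen, on the carbon with the methyl group. O3 is now the ester oxygen, on the carbon with the trifluoromethyl group. No atom enters or leaves, so the product is an isomer of the reactant.

B: Which parts keep all their bonds?

A: The methyl group, the trifluoromethyl group and the three-membered ring on the acyl group. The carbonyl oxygen on C7 also stays where it is drawn.

B: No structure was relaxed in a solvent: each number there rests on single points at the gas-phase geometries and is set against the gas phase; energies are electronic, at B3LYP-D3(BJ)/def2-SVP, the barrier counted from the minimum at the reactant end of the path; 0.5 kcal/mol or less counts as about the same.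

A: The calculation gives this transfer of C7 from O2 to O3 a barrier of 14.7 kcal/mol in the gas phase.

B: In the conductor-like model acetonitrile raises the barrier by 0.8 kcal/mol and toluene raises it by 0.4 kcal/mol: the second counts as about the same as in the gas phase.

A: In SMD acetonitrile raises the barrier by 0.5 kcal/mol and toluene raises it by 0.1 kcal/mol: both count as about the same as in the gas phase.

B: The conductor-like model and SMD lie within 0.5 kcal/mol of each other in the barrier, for each solvent.

A: The charges are IAO charges.

B: The labelled atoms are the chain atoms O2, C8, C4, C5 and O3 as drawn, plus the carbonyl carbon C7: O3-C7 forms, O2-C7 breaks, C5-C4 and C8-O2 each rise to a double bond, and O3-C5 and C4-C8 each drop to a single bond.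

A: Signs aside, the labelled atoms bear 0.13 e more charge at the transition state than at the reactant end of the path.

Of every 100 steps computed alike whose labelled atoms bear over 0.10 e more charge, signs aside, at the transition state, acetonitrile in the conductor-like model lowers the barrier in 64, leaves it about the same in 20 and raises it in 16: this step is one of the 16 with the higher barrier; in SMD acetonitrile leaves this step's barrier about the same.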